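When this hydrogen moves from oxygen to carbon, does it let go of the one as fast as it takes hold of the other? The reaction as drawn is `C[C:2]#[CH:6].C1CC([S:7][OH:9])C1>>C[C:2](=[CH2:6])[S@:7](C1CCC1)=[O:9]`. As drawn, from left to right, this step is a syn addition of a sulfenic acid to an alkyne over five centres, giving the vinyl sulfoxide. Partner A is `[CH:6]#[C:2]C`, which bears C2 and C6, and partner B is `[OH:9][S:7]C1CCC1`, which bears S7, H9 and O9. Read off the drawing, two bonds form, C6-H9 and C2-S7, and one breaks, O9-H9. C6-C2 is drawn triple on the left and double on the right, and S7-O9 goes from single to double. C2 carries the methyl group, and C6 carries a hydrogen of its own. Partner B has a four-membered carbon ring. That ring stands on S7, and S7 keeps O9 in the product.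

What has to be known first? The geometry at the saddle point, where the optimised structure has 1.45 Å for C6-H9 and 2.39 Å for C2-S7 and 1.16 Å for O9-H9 at the transition state. The ends of the path give the scale: O9-H9 at 0.98 Å at the reactant end of the path, with C6-H9 at 1.09 Å at the product end of the path and C2-S7 at 1.83 Å. Lengths alone leave the progress of each bond open. By bond order is meant the Wiberg bond order in the IAO basis, by charge the IAO charge, at B3LYP-D3(BJ)/def2-SVP. How far has each bond travelled? For the two bonds to H9, C6-H9 stands at 38% of its change in bond order at the transition state, and O9-H9 stands at 38% of its change in bond order. Along the path O9-H9 and C6-H9 change together. The carbon-sulfur bond needs its own figure: C2-S7 stands at 43% of its change in bond order at the transition state. Which partner pays out electrons? Partner B has given up 0.14 e of charge at the transition state, and partner A has taken up 0.14 e of charge at the transition state. Where does that place the saddle point on the path? The three forming and breaking bonds have made 40% of their change in bond order on average at the transition state, and this is an early transition state. Is there a hidden intermediate on the way? The path has a single stage.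

Now the energy. Unless something else is named, barriers are counted from the complex of the two partners and given in electronic energy, in the gas phase, at ωB97M-V/def2-TZVP//B3LYP-D3(BJ)/def2-SVP. How high is the climb? The calculation gives a 20.1 kcal/mol barrier at ωB97M-V/def2-TZVP//B3LYP-D3(BJ)/def2-SVP in the gas phase, in electronic energy, above the complex of the two partners. And where does the step end? It closes with a reaction energy of -24.4 kcal/mol at ωB97M-V/def2-TZVP//B3LYP-D3(BJ)/def2-SVP in the gas phase, in electronic energy, between the minima at the two ends of the path.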